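Which groups sit on the reacting atoms of `N#Cc1ccc(-[n:9]2[n:1][n:6][c:7](-c3ccccc3)[n:3]2)cc1>>N#Cc1ccc([N-:9][N+:3]#[C:7]c2ccccc2)cc1.[N:1]#[N:6]`? N9 carries a benzene ring with a cyano group para to it, and C7 carries an unsubstituted phenyl ring. N1, N6 and N3 carry no group at all.

As drawn, from left to right, this step is a loss of dinitrogen from a 2-substituted tetrazole to a nitrile imine.

What does the ring of `N#Cc1ccc(-[n:9]2[n:1][n:6][c:7](-c3ccccc3)[n:3]2)cc1` look like? It has five atoms, four nitrogens and one carbon, and runs N9, N1, N6, C7, N3 and back to N9. The substituted nitrogen N9 has N1 and N3 as its ring neighbours, and C7 has N6 and N3. The molecule carries no formal charge.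

Which bonds break? C7-N6 breaks, and N9-N1 breaks. These two cuts lift the pair N1 and N6 out of the ring as one unit, and the ring opens.

What do the two freed atoms become? N1 and N6 leave as `N#N`, joined by a triple bond, with nothing else on either atom.

What is new in the other fragment, `N#Cc1ccc([N-:9][N+:3]#[C:7]c2ccccc2)cc1`? An open chain stands in place of the ring. C7 now bears the phenyl ring and a triple bond to N3, N3 bears a formal positive charge, and N9 bears a formal negative charge beside its cyano-substituted aryl ring.

On geometries from B3LYP-D3(BJ)/def2-SVP throughout: electronic energies in the gas phase, with barriers from the reactant at its lowest located minimum.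

At B3LYP/def2-SVP this step's barrier is 36.2 kcal/mol, at B3LYP-D3(BJ)/def2-SVP 36.3 kcal/mol: a move by +0.1 kcal/mol. The moves of 274 steps computed alike in its class have the median -0.1 kcal/mol; eight of ten of those steps lie between -0.5 kcal/mol and +0.3 kcal/mol: this step lies inside that span. In the median the class hardly moves, by -0.1 kcal/mol: what matters is the allowance; the barrier at B3LYP-D3(BJ)/def2-SVP of a next step computed alike is estimated by its barrier at B3LYP/def2-SVP with the class's median added, give or take 0.4 kcal/mol: among the steps counted the allowance covered eight of ten or more. If nothing is added, this step's barrier at B3LYP/def2-SVP is 0.1 kcal/mol off the one at B3LYP-D3(BJ)/def2-SVP; with the median added the sum reads 36.1 kcal/mol and misses by 0.2 kcal/mol: within the allowance; for this one step adding the median widens the miss. This step is one of the 274 steps counted.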